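Both paths start from the same two molecules, the alkyne `CS[C:6]#[CH:5]` and its partner `C[S:7][OH:4]`. The alkyne carries a methylsulfanyl group on C6, and C5 is the terminal carbon with its one hydrogen. In the partner, S7 is bonded to a methyl group and to O4, and O4 bears H4. What the two paths share can be read off the drawings. Each path is one reaction step in which O4-H4 breaks, H4 moves to one carbon of the alkyne and S7 bonds to the other. S7 keeps O4, now drawn doubly bonded to it, and the triple bond C5-C6 becomes a double bond in either product.

The fork lies in which alkyne carbon takes which atom. On the sulfur at less substituted carbon path, `CS[C:6]#[CH:5].C[S:7][OH:4]>>CS/[CH:6]=[CH:5]/[S@@:7](C)=[O:4]`, C5-S7 forms at the terminal carbon and C6-H4 forms at the carbon bearing the methylsulfanyl group. This gives `CS/C=C/[S@@](C)=O`, with the two sulfur atoms on neighbouring carbons. On the sulfur at more substituted carbon path, `CS[C:6]#[CH:5].C[S:7][OH:4]>>CS[C:6](=[CH2:5])[S@@:7](C)=[O:4]`, C6-S7 forms and C5-H4 forms at the terminal carbon. This gives `[CH2:5]=[C:6](SC)[S@@:7](C)=[O:4]`, with both sulfur atoms on C6 and a methylene end at C5.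

Two transition states now have to be compared, and bond orders are Wiberg bond orders in the IAO basis and charges are IAO charges, at B3LYP-D3(BJ)/def2-SVP. Three questions are open. How far has each path come at its transition state? How high is each barrier? And in what do the two transition states differ, in their bonds and in their charges?

The position of the two saddle points along their paths comes in here. The transition state is early in both paths, and the two paths are about the same in the mean share of their change in bond order that the three forming and breaking bonds have made, the charge on O4 and the charge on H4, all at the transition state.

The height of these saddle points is the next matter. For the energies that come now, unless something else is named, barriers are counted from the separated molecules and given in electronic energy, in the gas phase, at ωB97M-V/def2-TZVP//B3LYP-D3(BJ)/def2-SVP. Set side by side, going from the sulfur at more substituted carbon path to the sulfur at less substituted carbon path lowers the barrier in electronic energy above the separated molecules at ωB97M-V/def2-TZVP//B3LYP-D3(BJ)/def2-SVP in the gas phase by 2.1 kcal/mol, from 11.6 kcal/mol to 9.5 kcal/mol. On these barriers, the sulfur at less substituted carbon path is favoured over the sulfur at more substituted carbon path, of the paths computed. A second pair of barriers stands beside the first. The barrier in electronic energy above the separated molecules at B3LYP-D3(BJ)/def2-SVP in the gas phase on the sulfur at more substituted carbon path, 4.2 kcal/mol, and that on the sulfur at less substituted carbon path, 3.8 kcal/mol, are about the same. For the products, the reaction energy in electronic energy between the separate, relaxed molecules of the two sides at ωB97M-V/def2-TZVP//B3LYP-D3(BJ)/def2-SVP in the gas phase on the sulfur at more substituted carbon path, -32.3 kcal/mol, and that on the sulfur at less substituted carbon path, -32.7 kcal/mol, are about the same.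

What, then, sets the two transition states apart? The bonds can be taken one at a time, beginning with the new bond to sulfur on the path with sulfur at the terminal carbon. At the transition state of the sulfur at less substituted carbon path, C5-S7 is further along than C6-H4, and C5-S7 is further along than O4-H4 at the transition state of the sulfur at less substituted carbon path. For the two bonds to H4 on that path, C6-H4 and O4-H4 are about equally far along at the transition state of the sulfur at less substituted carbon path. For the two bonds to H4 on the other path, at the transition state of the sulfur at more substituted carbon path, O4-H4 and C5-H4 are about equally far along. For the evenness of the bond changes across each path, the synchronicity at the transition state of the sulfur at more substituted carbon path, 0.96, is larger than that at the transition state of the sulfur at less substituted carbon path, 0.80.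

The charges on the reacting atoms are the remaining contrast. The three atoms that take new bonds carry -0.35 e on C6 at the transition state of the sulfur at less substituted carbon path, -0.25 e on C5 and 0.65 e on S7. Their counterparts in the rival saddle point carry -0.34 e on C5 at the transition state of the sulfur at more substituted carbon path, -0.20 e on C6 and 0.59 e on S7. For the sulfur atom alone, the charge on S7 at the transition state of the sulfur at more substituted carbon path, 0.59 e, is more negative than that at the transition state of the sulfur at less substituted carbon path, 0.65 e.

Does the charge on S7 at the transition state go along with the barrier here?

In this pair the lower barrier in electronic energy above the separated molecules at ωB97M-V/def2-TZVP//B3LYP-D3(BJ)/def2-SVP in the gas phase goes with the more positive charge on S7 at the transition state.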